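`C[N-:5][N+:3]#[C:7]C(F)(F)F.C[C:9](C)=[CH2:6]`

A methyl group sits on N5 and a trifluoromethyl group on C7, at the two ends of the chain N5, N3, C7, while the alkene carries two methyl groups on C9 and two hydrogens on C6: `C[N-:5][N+:3]#[C:7]C(F)(F)F.C[C:9](C)=[CH2:6]>>C[N:5]1[N:3]=[C:7](C(F)(F)F)[C:9](C)(C)[CH2:6]1`. As drawn, from left to right, this step is a 1,3-dipolar cycloaddition of a nitrile imine to an alkene.

The nitrile imine `C[N-:5][N+:3]#[C:7]C(F)(F)F` has three heavy atoms in its reacting chain. N5 carries the formal negative charge and is joined to N3 by a single bond. N3 carries the formal positive charge, bears no substituent of its own, and is joined to C7 by a triple bond. C7 is bonded to the carbon of the trifluoromethyl group, whose three fluorine atoms all stand on that one carbon. The alkene `C[C:9](C)=[CH2:6]` is uncharged, and its one double bond is C9-C6. C9 has no hydrogen, and C6 is a methylene end.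

Two bonds form, and each joins one end of the chain to one end of the double bond. C7-C9 is the new bond at the carbon end of the chain. N5-C6 is the new bond at the nitrogen end. As drawn, this pairing places the carbon with the trifluoromethyl group on the carbon with the two methyl groups, and the nitrogen with the methyl group on the methylene end. C7-N3 drops to a double bond. C9-C6 drops to a single bond.

The product `C[N:5]1[N:3]=[C:7](C(F)(F)F)[C:9](C)(C)[CH2:6]1` is uncharged as drawn, and what is new in it is a ring of five atoms closed by those two bonds. C9 now has four carbon neighbours, N5 is a neutral nitrogen with three single bonds, and N3 has its two ring neighbours and still no substituent.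

Both barriers count from the separated molecules, at B3LYP-D3(BJ)/def2-SVP, with geometries and harmonic frequencies of that level, as ideal gases at 298.15 K and 1 atm each; in this class two molecules meet at the saddle point. From electronic to Gibbs free energy a barrier adds three changes: zero-point energy, thermal enthalpy, and entropy times minus the temperature. 3.9 kcal/mol in electronic energy, 18.2 kcal/mol in free energy: a correction of +14.3 kcal/mol. Two molecules become one unit at the saddle point, so free motion turns into vibration: the entropy term alone comes to +13.8 kcal/mol. In the 176 reactions counted for this class the median correction is +13.2 kcal/mol, four in five from +12.5 kcal/mol to +14.3 kcal/mol; here it lies at the upper end of that range. What to try on a further reaction of the class: add 13.2 kcal/mol, allow a margin of 1.1 kcal/mol; at least four cases in five stayed inside that. Here: 17.1 kcal/mol by the sum, 18.2 kcal/mol by the calculation: 1.1 kcal/mol apart, inside the margin.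

How often such an estimate holds was counted on some computed cases of the class; for further cases it may hold less often.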